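`C/[N:5]=[N+:9](/[O-:2])[C:8](C)=O`

I start with the ring in which the bonds change. At the saddle point the reacting atoms O2, N9 and C8 form a ring of three atoms. I read the reactant, `C/[N:5]=[N+:9](/[O-:2])[C:8](C)=O`. N9 carries a positive formal charge. It holds O2, which carries the negative charge, it holds the acetyl carbon C8, and it is doubly bonded to N5. N5 bears a methyl group. Now the product, `C/[N:5]=[N:9]/[O:2][C:8](C)=O`. The acetyl group sits on O2, and the formal charges are gone. So the acetyl group walks from nitrogen to the neighbouring oxygen. C8-O2 forms. C8-N9 breaks. O2 and N9 stay joined throughout, and that closes the triangle. I commit to this: one shift of one carbon between two adjacent atoms, `C/[N:5]=[N+:9](/[O-:2])[C:8](C)=O>>C/[N:5]=[N:9]/[O:2][C:8](C)=O`.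

Now I need an energy, and a convention comes with it: energies are given in electronic energy at B3LYP-D3(BJ)/def2-SVP in the gas phase, unless something else is named, and a barrier is counted from the minimum at the reactant end of the path. How high is the climb to that triangle? At the geometry's own level I get a barrier of 20.5 kcal/mol in electronic energy above the minimum at the reactant end of the path at B3LYP-D3(BJ)/def2-SVP in the gas phase. And where does the path end? The product side shows a reaction energy in electronic energy between the minima at the two ends of the path at B3LYP-D3(BJ)/def2-SVP in the gas phase that comes to -19.2 kcal/mol.

The saddle point and the minima on both sides stay as optimised. Every other level is a single point on them. How much does the number move when the level changes?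

I take the closest name to begin with. There I find a barrier of 19.2 kcal/mol in electronic energy above the minimum at the reactant end of the path at B3LYP/def2-SVP//B3LYP-D3(BJ)/def2-SVP in the gas phase. As for the shift, in electronic energy in the gas phase, the change from B3LYP-D3(BJ)/def2-SVP to B3LYP/def2-SVP//B3LYP-D3(BJ)/def2-SVP lowers the barrier, counted from the minimum at the reactant end of the path, by 1.2 kcal/mol. The same level yields a reaction energy in electronic energy between the minima at the two ends of the path at B3LYP/def2-SVP//B3LYP-D3(BJ)/def2-SVP in the gas phase that comes to -20.7 kcal/mol.

Next name. The single points give a barrier of 20.3 kcal/mol in electronic energy above the minimum at the reactant end of the path at M06-2X/def2-TZVP//B3LYP-D3(BJ)/def2-SVP in the gas phase. Against the geometry's own level, in electronic energy in the gas phase, the change from B3LYP-D3(BJ)/def2-SVP to M06-2X/def2-TZVP//B3LYP-D3(BJ)/def2-SVP moves the barrier, counted from the minimum at the reactant end of the path, by 0.2 kcal/mol, which counts as about the same. Beside it stands a reaction energy in electronic energy between the minima at the two ends of the path at M06-2X/def2-TZVP//B3LYP-D3(BJ)/def2-SVP in the gas phase that comes to -24.2 kcal/mol.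

One name remains. Here the calculation has a barrier of 19.2 kcal/mol in electronic energy above the minimum at the reactant end of the path at ωB97M-V/def2-TZVP//B3LYP-D3(BJ)/def2-SVP in the gas phase. With it comes a reaction energy in electronic energy between the minima at the two ends of the path at ωB97M-V/def2-TZVP//B3LYP-D3(BJ)/def2-SVP in the gas phase that comes to -24.0 kcal/mol. For the shift, in electronic energy in the gas phase, the change from B3LYP-D3(BJ)/def2-SVP to ωB97M-V/def2-TZVP//B3LYP-D3(BJ)/def2-SVP lowers the barrier, counted from the minimum at the reactant end of the path, by 1.2 kcal/mol.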